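Let's read the structures before anything else: `N#C[C:7]1=[CH:2][CH:4]=[CH:5]CC1.N#C[C:6]#[CH:3]>>N#C[C@@:7]12CC[C@@H:5]([CH:4]=[CH:2]1)[C:6](C#N)=[CH:3]2`. What sits on the atoms that react? In `N#C[C:7]1=[CH:2][CH:4]=[CH:5]CC1`, a six-membered ring, C7 carries a cyano group and is double-bonded to C2. C2 is joined to C4, C4 is double-bonded to C5, and two methylene groups link C5 back to C7. In `[CH:3]#[C:6]C#N`, C6 and C3 share the triple bond; C6 carries a cyano group and C3 a hydrogen.

What must you make? Look at the product, `N#C[C:6]1=[CH:3][C@@:7]2(C#N)[CH:2]=[CH:4][C@@H:5]1CC2`. C7-C3 forms and C5-C6 forms, so the cyano-bearing end of the ring system meets the hydrogen-bearing end of the triple bond. C7 ends up with four carbon neighbours. C7-C2 drops to a single bond, C4-C5 drops to a single bond, C6-C3 drops to a double bond, and C2-C4 rises to a double bond.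

As drawn, from left to right, this step is a Diels-Alder reaction with an alkyne as the dienophile.

At the saddle point of this step, the reacting atoms form a ring of six atoms. That saddle point and the minima on both sides were optimised at B3LYP-D3(BJ)/def2-SVP in the gas phase. Every other level you meet here is a single point on those structures. So what is open? How high is the barrier at each level? What reaction energy does each level give? How far does each barrier stand from the one at the geometry's own level?

Energies are given in electronic energy at B3LYP-D3(BJ)/def2-SVP in the gas phase and a barrier is counted from the separated molecules, unless something else is named.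

Begin with the climb: the calculation gives a barrier that comes to 15.3 kcal/mol in electronic energy above the separated molecules at B3LYP-D3(BJ)/def2-SVP in the gas phase. Next in line stands a barrier that comes to 15.0 kcal/mol in electronic energy above the separated molecules at PBE0-D3(BJ)/def2-TZVP//B3LYP-D3(BJ)/def2-SVP in the gas phase. Then you meet a barrier that comes to 21.2 kcal/mol in electronic energy above the separated molecules at ωB97X-D/6-311+G(d,p)//B3LYP-D3(BJ)/def2-SVP in the gas phase. The last single point brings a barrier that comes to 22.3 kcal/mol in electronic energy above the separated molecules at ωB97X-D/def2-TZVP//B3LYP-D3(BJ)/def2-SVP in the gas phase.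

Now the two sides of the reaction. Start from a reaction energy that comes to -47.1 kcal/mol in electronic energy between the separate, relaxed molecules of the two sides at B3LYP-D3(BJ)/def2-SVP in the gas phase. Beside it you can write a reaction energy that comes to -53.4 kcal/mol in electronic energy between the separate, relaxed molecules of the two sides at PBE0-D3(BJ)/def2-TZVP//B3LYP-D3(BJ)/def2-SVP in the gas phase. Then comes a reaction energy that comes to -50.0 kcal/mol in electronic energy between the separate, relaxed molecules of the two sides at ωB97X-D/6-311+G(d,p)//B3LYP-D3(BJ)/def2-SVP in the gas phase. The list closes with a reaction energy that comes to -48.7 kcal/mol in electronic energy between the separate, relaxed molecules of the two sides at ωB97X-D/def2-TZVP//B3LYP-D3(BJ)/def2-SVP in the gas phase.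

And the barriers, level by level, measured from the geometry's own? Take them in the same order. From B3LYP-D3(BJ)/def2-SVP to PBE0-D3(BJ)/def2-TZVP//B3LYP-D3(BJ)/def2-SVP the barrier, counted from the separated molecules, moves by 0.3 kcal/mol: the two values count as about the same; both barriers are in electronic energy in the gas phase. Next, from B3LYP-D3(BJ)/def2-SVP to ωB97X-D/6-311+G(d,p)//B3LYP-D3(BJ)/def2-SVP the barrier, counted from the separated molecules, rises by 5.9 kcal/mol; both barriers are in electronic energy in the gas phase. Finally, from B3LYP-D3(BJ)/def2-SVP to ωB97X-D/def2-TZVP//B3LYP-D3(BJ)/def2-SVP the barrier, counted from the separated molecules, rises by 7.0 kcal/mol; both barriers are in electronic energy in the gas phase.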